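`C#C[C:4](C)=[O:3].C=[CH:1][CH:7](C)[NH2:2]`

Student: Which bonds have to be made and broken in this step between a ketone and an amine, and what does the calculation give for its barrier?

Tutor: C1-C4 and H2-O3 have to be made, and C7-C1 and N2-H2 have to be broken, in `C#C[C:4](C)=[O:3].C=[CH:1][CH:7](C)[NH2:2]>>[H]/[N:2]=[CH:7]/C.C#C[C:4](C)([OH:3])[CH:1]=C`. The class of this step gathers steps that start from two molecules, drawn from a public data set and recomputed alike, in each of which, as here, a carbon-carbon bond forms, a hydrogen-oxygen bond forms, a carbon-carbon bond breaks, a hydrogen-nitrogen bond breaks, a carbon-nitrogen single bond becomes a double bond and a carbon-oxygen double bond becomes a single bond. The sorting looks at the changing bonds and at which of them share an atom, at nothing beyond in the molecules; the members hold up to 10 non-hydrogen atoms.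

Take the ketone `C#C[C:4](C)=[O:3]` to begin with. Its carbonyl carbon C4 is double-bonded to O3 and carries a methyl group and an ethynyl group. The amine `C=[CH:1][CH:7](C)[NH2:2]` is a primary amine: N2 carries H2 and one other hydrogen, and it stands on C7. C7 also carries a methyl group and one hydrogen, and its remaining bond goes to C1, the inner carbon of a vinyl group; C1 has one hydrogen and is double-bonded to a terminal methylene group.

Both the vinyl group and H2 pass from the amine to the ketone: the vinyl group, through C1, from C7 to C4, and H2 from N2 to O3. At the transition state the reacting atoms form a ring of six atoms: C1, C4, O3, H2, N2 and C7. C7-N2 rises to a double bond, and C4-O3 drops to a single bond. The products are the imine `[H]/[N:2]=[CH:7]/C`, whose C7 now bears N2, a methyl group and one hydrogen, and whose N2 bears one hydrogen, and the tertiary alcohol `C#C[C:4](C)([OH:3])[CH:1]=C`, whose C4 bears the hydroxyl group of O3 and the former H2, the methyl group, the ethynyl group and the vinyl group.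

Both barriers are electronic energies in the gas phase, counted from the separated molecules, on geometries from B3LYP-D3(BJ)/def2-SVP. This step's barrier reads 61.7 kcal/mol at B3LYP/def2-SVP and 52.8 kcal/mol at B3LYP-D3(BJ)/def2-SVP, a move by -8.9 kcal/mol. The 98 steps of its class computed alike show -7.1 kcal/mol in the median for that change, eight of ten between -8.4 kcal/mol and -5.4 kcal/mol: this step lies under the lower end of that span. For a next step of this class computed alike, add the class's median to its barrier at B3LYP/def2-SVP and allow 1.7 kcal/mol either way for the barrier at B3LYP-D3(BJ)/def2-SVP: it held in eight of ten or more of these steps. This step's own barriers, 61.7 kcal/mol at B3LYP/def2-SVP and 52.8 kcal/mol at B3LYP-D3(BJ)/def2-SVP, differ by 8.9 kcal/mol; the sum with the median, 54.6 kcal/mol, is 1.8 kcal/mol off, outside the allowance. The 98 steps counted include this step.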